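`CC(=O)[CH:7]=[N+:6]=[N-:2].CS(=O)(=O)/[CH:4]=[CH:8]/C`

Start from the groups, as drawn: in the diazo ketone, C7 carries an acetyl group and one hydrogen; in the alkene, a sulfone, C4 carries a methylsulfonyl group and C8 a methyl group, with one hydrogen on each, and those two groups stand trans across the C8-C4 double bond. The reaction as drawn: `CC(=O)[CH:7]=[N+:6]=[N-:2].CS(=O)(=O)/[CH:4]=[CH:8]/C>>CC(=O)[C@@H:7]1[N:6]=[N:2][C@H:4](S(C)(=O)=O)[C@H:8]1C`. The step drawn here, read from left to right, is a 1,3-dipolar cycloaddition of a diazo compound to an alkene.

Left side, two molecules. The diazo ketone has the chain C7, N6, N2, with a formal plus charge on N6 and a formal minus charge on N2, the terminal atom of that chain. The sulfone is open-chain, and its double bond joins the two reacting carbons C8 and C4. Right side, one molecule: a ring of five atoms, running C7, N6, N2, C4, C8, with C8 closing back to C7. C7-C8 is a new bond, and N2-C4 is a new bond. C8-C4 drops to a single bond. C7-N6 drops to a single bond. The product carries no formal charges, and the one double bond in its ring lies between N6 and N2. C7, C4 and C8 are the three stereocentres drawn in the product.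

One set of geometries, optimised at B3LYP-D3(BJ)/def2-SVP, serves both levels; the energies are electronic, in the gas phase; a reaction energy is the difference between the separate, relaxed molecules of the two sides. The reaction energy of this step is -29.8 kcal/mol at B3LYP-D3(BJ)/def2-SVP, -21.5 kcal/mol at B3LYP-D3(BJ)/def2-TZVP, a shift of +8.3 kcal/mol. Over 719 counted steps of this class, shifts run from +3.8 kcal/mol to +6.3 kcal/mol in eight cases of ten, with a median of +4.7 kcal/mol; this step is among those counted and lies over that span. Given a further step of the class, add 4.7 kcal/mol to the value at B3LYP-D3(BJ)/def2-SVP, and the result estimates that step's reaction energy at B3LYP-D3(BJ)/def2-TZVP; 1.6 kcal/mol is the margin, as far as that span reaches from the median; the margin is on the shift between the two levels alone, not on how accurate either level is. For this step the rule yields -29.8 kcal/mol plus 4.7 kcal/mol, that is -25.1 kcal/mol, against -21.5 kcal/mol at B3LYP-D3(BJ)/def2-TZVP; the two values lie 3.6 kcal/mol apart, outside the margin. For steps of this kind the more reliable ωB97M-V/def2-TZVP puts the reaction energy about 11 kcal/mol lower than B3LYP-D3(BJ)/def2-TZVP does, which would make it about -32 kcal/mol for this step.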